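Bonds to make and break, all of them read from the labels in this drawing: `CC[C:1](CC=O)([CH2:5]C)[S@:3](C)=[O:4]>>CC/[C:1](CC=O)=[CH:5]/C.C[S:3][OH:4]`. As drawn, from left to right, this step is a sulfoxide syn elimination. H5-O4 forms, the new single bond of the product side. H5-C5 breaks and C1-S3 breaks. C1-C5 rises to a double bond. The sulfur-oxygen bond is drawn double in the reactant and single in the small product.

The left side is one molecule, an aldehyde that also carries a sulfoxide. C1 has no hydrogen: its four bonds go to S3, C5, a second ethyl group and a methylene carbon that leads to the aldehyde. C5 is the methylene carbon of one of two ethyl groups on C1, alike as drawn, and only the labels single that one out. It bears H5, a second hydrogen and a methyl group. S3 bears a methyl group and O4, and its configuration is specified in the drawing. In the reactant, H5 and O4 belong to different groups on C1.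

The right side is two molecules. One is an unsaturated aldehyde with C1 and C5 as its alkene carbons; the ethyl group on C1 and the methyl group on C5 are drawn trans to each other. The other is methanesulfenic acid, built in the order methyl group, S3, O4, H5.

The class is one in which one molecule becomes two; geometries, harmonic frequencies and energies are all computed at B3LYP-D3(BJ)/def2-SVP in the gas phase; both reaction energies are differences between the separate, relaxed molecules of the two sides, product side less reactant side; each species counts as an ideal gas at 1 atm, 298.15 K; what is called the entropy term is minus the temperature times the change of entropy: plus where entropy is lost, minus where it is gained. This step has an electronic reaction energy of 9.6 kcal/mol; in free energy it stands at -6.5 kcal/mol: a correction of -16.1 kcal/mol. The entropy term alone comes to -13.9 kcal/mol: two molecules move and turn freely where one did, and what was vibration is now free motion; beside the entropy term stands -2.2 kcal/mol of zero-point energy and thermal enthalpy. Whatever the class, over 8,900 computed steps in which one molecule becomes two, the largest with 27 non-hydrogen atoms, the corrections have their median at -15.2 kcal/mol; -17.1 kcal/mol to -13.4 kcal/mol holds four in five; without a class to go by, the rule by the count of molecules gives the estimate: the electronic reaction energy less 15.2 kcal/mol, with a margin of 1.9 kcal/mol. That margin comes from the steps counted, most of which lose a small molecule, and does not hold for every class: many steps that split a molecule take off about 18 kcal/mol. For the 127 steps counted in this class alone the correction has a median of -15.7 kcal/mol and spans -17.3 kcal/mol to -14.5 kcal/mol in four cases of five; this step's own correction lies inside that range. To estimate the reaction energy in free energy of a further step of this class, take 15.7 kcal/mol off its electronic reaction energy and allow a margin of 1.6 kcal/mol, that range's farthest reach from its median, which covers at least four in five of the counted steps; the margins told here describe the correction's spread, not the reaction energy's accuracy. The rule by the count of molecules, worked on this step, gives -5.6 kcal/mol where the calculation has -6.5 kcal/mol: 0.9 kcal/mol apart, inside that rule's margin of 1.9 kcal/mol. Worked with the class's median, 9.6 kcal/mol less 15.7 kcal/mol comes to -6.1 kcal/mol, which lies 0.4 kcal/mol from the computed -6.5 kcal/mol, inside the class's margin of 1.6 kcal/mol; of the two the class's rule lands nearer.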